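Read `CC(C)/[CH:9]=[S+:7]/[O-:8].C[C:5](c1ccco1)=[CH2:3]>>CC(C)[C@@H:9]1[S:7][O:8][C@@:5](C)(c2ccco2)[CH2:3]1` for the bonds to make, C9-C3 and O8-C5. The step drawn here, read from left to right, is a 1,3-dipolar cycloaddition of a sulfine (a thiocarbonyl oxide) to an alkene. This sulfine has two forms, and this step starts from the one with the larger group on carbon across from the oxygen; its barrier and reaction energy count from that form alone. In the sulfine, C9 carries one hydrogen and an isopropyl group and is double-bonded to S7, which has the formal plus charge, while O8 on that sulfur has the formal minus charge. The alkene partner has a methylene end, C3, double-bonded to C5, and C5 carries a methyl group and a furan ring, joined through the ring carbon next to the furan oxygen. C9-C3 forms between the carbon with the isopropyl group and the methylene end, and O8-C5 forms between the sulfine oxygen and the carbon with the methyl group and the furan. C9-S7 drops to a single bond, and C3-C5 drops to a single bond. The product carries no formal charges. It is a five-membered ring of C9, S7, O8, C5 and C3, with stereocentres at C9 and C5. At the transition state the reacting atoms form a ring of five atoms, and with methyl as the reference group the shape is endo. One level serves throughout, B3LYP-D3(BJ)/def2-SVP, and the energies are electronic; as its zero a barrier has the separated molecules; nothing was optimised in a solvent model: the gas-phase geometries are kept, and the energy in such a model is computed on them as they are. For this step the calculation gives a barrier of 5.6 kcal/mol in the gas phase and of 5.7 kcal/mol in a conductor-like polarizable continuum model of toluene; the shift with the change of medium is +0.1 kcal/mol. Looking at all 492 counted steps of this class, the barrier shifts by a median of +1.3 kcal/mol, in eight of ten steps by +0.7 kcal/mol to +1.9 kcal/mol; this step belongs to those counted and lies below that span. As for a further step of this class, to get the barrier in the conductor-like model of toluene, add 1.3 kcal/mol to the one in the gas phase, plus or minus 0.6 kcal/mol, the span's greatest distance from the median; that margin is on the change of medium alone. Carried out on this step, the rule gives 5.6 kcal/mol plus 1.3 kcal/mol, that is 6.9 kcal/mol; computed in the conductor-like model of toluene, the barrier is 5.7 kcal/mol, and that leaves 1.2 kcal/mol, outside the margin; without the 1.3 kcal/mol of the rule the gap is 0.1 kcal/mol, the smaller of the two: here the 1.3 kcal/mol takes the estimate further off. A basis as small as def2-SVP describes oxidised sulfur poorly. B3LYP-D3(BJ)/def2-SVP puts this step's gas-phase barrier too low: on the same geometries ωB97M-V/def2-TZVP gives 16.9 kcal/mol.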